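Question: for the step `Cl/[CH:4]=[CH:7]/[CH:1]=[CH2:3].Fc1c(F)c(F)c(C[CH:8]=[O:2])c(F)c1F>>Fc1c(F)c(F)c(C[C@@H:8]2[C@H:4](Cl)[CH:7]=[CH:1][CH2:3][O:2]2)c(F)c1F`, how high is the barrier, and how much does that number differ from level to level?

Answer: two bonds have to be made, C4-C8 and C3-O2. C4-C8 forms between the chlorine-bearing end of the diene and the aldehyde carbon; C3-O2 forms between the methylene end of the diene and the aldehyde oxygen. The drawn structures ask for further changes. C8-O2 drops to a single bond, C4-C7 drops to a single bond, C1-C3 drops to a single bond, and C7-C1 rises to a double bond. The product `Fc1c(F)c(F)c(C[C@H:8]2[O:2][CH2:3][CH:1]=[CH:7][C@H:4]2Cl)c(F)c1F` holds a ring of six atoms, O2, C3, C1, C7, C4 and C8, with chlorine on C4 and the pentafluorobenzyl group on C8.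

The step drawn here, read from left to right, is a hetero-Diels-Alder reaction of a diene with a heterodienophile.

The saddle point and the minima on both sides were optimised at B3LYP-D3(BJ)/def2-SVP in the gas phase. At the saddle point the reacting atoms form a ring of six atoms, and its shape is endo. The other levels are single points on those optimised structures: M06-2X/6-31G(d), M06-2X/6-311+G(d,p) and ωB97X-D/6-311+G(d,p). Two things are open. What does going to each of these levels do to the barrier? And what height does each one give?

What follows is electronic energy at B3LYP-D3(BJ)/def2-SVP in the gas phase, with each barrier counted from the separated molecules, wherever nothing else is named. Take the shifts in turn, beginning with the small basis set. In electronic energy in the gas phase, the change from B3LYP-D3(BJ)/def2-SVP to M06-2X/6-31G(d)//B3LYP-D3(BJ)/def2-SVP raises the barrier, counted from the separated molecules, by 2.7 kcal/mol. Then a new basis set comes in, with the method kept: in electronic energy in the gas phase, the change from B3LYP-D3(BJ)/def2-SVP to M06-2X/6-311+G(d,p)//B3LYP-D3(BJ)/def2-SVP raises the barrier, counted from the separated molecules, by 4.3 kcal/mol. A different method on that same basis set comes next: in electronic energy in the gas phase, the change from B3LYP-D3(BJ)/def2-SVP to ωB97X-D/6-311+G(d,p)//B3LYP-D3(BJ)/def2-SVP raises the barrier, counted from the separated molecules, by 6.6 kcal/mol.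

Now the heights themselves, in the same order. The saddle point comes out with a barrier that comes to 17.2 kcal/mol above the separated molecules, in electronic energy at B3LYP-D3(BJ)/def2-SVP in the gas phase. The first of the single points gives a barrier that comes to 19.9 kcal/mol above the separated molecules, in electronic energy at M06-2X/6-31G(d)//B3LYP-D3(BJ)/def2-SVP in the gas phase. The second gives a barrier that comes to 21.5 kcal/mol above the separated molecules, in electronic energy at M06-2X/6-311+G(d,p)//B3LYP-D3(BJ)/def2-SVP in the gas phase. The third gives a barrier that comes to 23.8 kcal/mol above the separated molecules, in electronic energy at ωB97X-D/6-311+G(d,p)//B3LYP-D3(BJ)/def2-SVP in the gas phase.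

What remains is the energy between the two sides of the step, taken in the same order. The calculation starts with a reaction energy of -27.7 kcal/mol between the separate, relaxed molecules of the two sides, in electronic energy at B3LYP-D3(BJ)/def2-SVP in the gas phase. The first of the single points gives a reaction energy of -33.9 kcal/mol between the separate, relaxed molecules of the two sides, in electronic energy at M06-2X/6-31G(d)//B3LYP-D3(BJ)/def2-SVP in the gas phase. The second gives a reaction energy of -29.4 kcal/mol between the separate, relaxed molecules of the two sides, in electronic energy at M06-2X/6-311+G(d,p)//B3LYP-D3(BJ)/def2-SVP in the gas phase. The third gives a reaction energy of -27.2 kcal/mol between the separate, relaxed molecules of the two sides, in electronic energy at ωB97X-D/6-311+G(d,p)//B3LYP-D3(BJ)/def2-SVP in the gas phase.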